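`C=C[N:1]=[N+:5]=[N-:9].COC(=O)CC[C:6]#[CH:8]>>C=C[n:1]1[n:5][n:9][cH:8][c:6]1CCC(=O)OC`

`C=C[N:1]=[N+:5]=[N-:9].C1COC(C[C:6]#[CH:8])O1>>C=C[n:1]1[n:5][n:9][cH:8][c:6]1CC1OCCO1`

Each of the two reactions drawn here, read from left to right, is a 1,3-dipolar cycloaddition of an azide to an alkyne.

The single change between the two structures lies in the alkyne: the (methoxycarbonyl)methyl member carries a (methoxycarbonyl)methyl group where the 1,3-dioxolan-2-yl member carries a 1,3-dioxolan-2-yl group. The first of these is a methylene bearing the ester group; the second is a five-membered ring in which two oxygens flank the carbon that links it to the chain. The other molecule is vinyl azide in both members, a chain of the three nitrogens N1, N5 and N9, with the vinyl group on N1. Each alkyne is terminal: C8 bears a hydrogen and C6 bears a methylene carbon. The changed group is bonded to that methylene, and so sits not on a reacting atom but on a neighbour of one. In both reactions N1-C6 forms and N9-C8 forms, and no bond is drawn as breaking. C6-C8, triple in the alkyne, and N5-N9 become bonds of the new ring. Each product is a triazole, a five-membered ring of N1, N5, N9, C8 and C6, with the vinyl group on N1, a hydrogen on C8 and the side chain on C6.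

The geometries come from B3LYP-D3(BJ)/def2-SVP for both levels; which barrier is the lower is said only for gaps over 1.0 kcal/mol; the two barriers have the same kind of zero: the separated molecules; the barriers are given in electronic energy, in the gas phase.

The (methoxycarbonyl)methyl member comes to a barrier of 12.6 kcal/mol at B3LYP-D3(BJ)/def2-SVP, the 1,3-dioxolan-2-yl member to one of 11.5 kcal/mol: the 1,3-dioxolan-2-yl member has the lower barrier, by 1.1 kcal/mol.

At ωB97M-V/def2-TZVP one finds a barrier of 19.7 kcal/mol for the (methoxycarbonyl)methyl member and of 19.1 kcal/mol for the 1,3-dioxolan-2-yl member; with 0.6 kcal/mol between the two, the barriers are too close to call.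

The (methoxycarbonyl)methyl member's barrier moves by +7.1 kcal/mol from B3LYP-D3(BJ)/def2-SVP to ωB97M-V/def2-TZVP, the 1,3-dioxolan-2-yl member's by +7.6 kcal/mol; the gap, the 1,3-dioxolan-2-yl member's barrier less the (methoxycarbonyl)methyl member's, goes from -1.1 kcal/mol to -0.6 kcal/mol: a move of 0.5 kcal/mol.

Among 420 counted pairs that 327 reactions of the class form, 6.0 kcal/mol is the median size of a barrier's move and 0.4 kcal/mol that of a gap's; eight of ten gaps move by 0.7 kcal/mol or less; counted over the 226 pairs whose gap is called at B3LYP-D3(BJ)/def2-SVP: the same order at ωB97M-V/def2-TZVP in 192, the other order in 1, too close to call in 33; this pair is among those counted.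

As for a further pair of this class, take the gap at B3LYP-D3(BJ)/def2-SVP as the estimate of the gap at ωB97M-V/def2-TZVP, usually to within 0.7 kcal/mol; against a gap's 0.4 kcal/mol, a barrier's own median move is 6.0 kcal/mol: twice as much or more; none of these numbers says how accurate either level is.

This pair's gap moves by 0.5 kcal/mol, within the allowance of 0.7 kcal/mol; and the order that is called at B3LYP-D3(BJ)/def2-SVP cannot be called at ωB97M-V/def2-TZVP.

How often such an estimate holds was counted on some computed cases of the class; for further cases it may hold less often.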